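Two structures stand at the start of all four paths: the dipole `CC/[CH:4]=[N+:5](/C)[O-:6]` and the alkene `C/[CH:7]=[CH:1]\C(F)(F)F`. In the dipole, C4 carries the ethyl group, N5 carries a methyl group and the formal positive charge, and O6 carries the formal negative charge. In the alkene, C7 carries a methyl group and C1 the trifluoromethyl group. One of the four reactions, drawn with its labels, is `CC/[CH:4]=[N+:5](/C)[O-:6].C/[CH:7]=[CH:1]\C(F)(F)F>>CC[C@H:4]1[N:5](C)[O:6][C@@H:7](C)[C@H:1]1C(F)(F)F`. Two bonds form on every path, one at C4 and one at O6, and the product is a ring of five atoms that holds C4, N5, O6 and both alkene carbons. In the same step C4-N5 drops to a single bond, and so does C1-C7.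

The paths part in two ways. The alkene can meet the dipole in either orientation: with O6-C7 and C4-C1 as the new bonds, the methyl-bearing carbon stands at oxygen; with C4-C7 and O6-C1 as the new bonds, it stands at carbon. Each orientation then comes in two shapes of the transition state, exo and endo, named with methyl as the reference group. The exo and endo paths with the methyl-bearing carbon at oxygen end in `CC[C@@H]1[C@H](C(F)(F)F)[C@H](C)ON1C` and `CC[C@H]1[C@H](C(F)(F)F)[C@H](C)ON1C`; those with it at carbon end in `CC[C@@H]1[C@H](C)[C@H](C(F)(F)F)ON1C` and `CC[C@H]1[C@H](C)[C@H](C(F)(F)F)ON1C`. Throughout, by bond order is meant the Wiberg bond order in the IAO basis, at B3LYP-D3(BJ)/def2-SVP. Three questions are open. How far has each new bond come at each transition state? How high is each barrier? And does anything in the products go along with those barriers?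

Start with the bonds. The optimised saddle point of the exo path with the methyl-bearing carbon at oxygen has C4-C1 at 2.25 Å and O6-C7 at 2.06 Å at the transition state of the exo methyl-bearing carbon at oxygen path. On this path, C4-C1 stands at 37% of its change in bond order, and O6-C7 stands at 39% of its change in bond order. As for the balance of the two, O6-C7 and C4-C1 are about equally far along at the transition state of the exo methyl-bearing carbon at oxygen path.

Turning the orientation round, the exo path with the methyl-bearing carbon at carbon has C4-C7 at 2.16 Å and O6-C1 at 2.12 Å at the transition state of the exo methyl-bearing carbon at carbon path. Here, C4-C7 stands at 43% of its change in bond order, and O6-C1 stands at 35% of its change in bond order.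

The endo path of that same orientation shows C4-C7 at 2.11 Å and O6-C1 at 2.13 Å at the transition state of the endo methyl-bearing carbon at carbon path. In this structure, C4-C7 stands at 45% of its change in bond order, and O6-C1 stands at 35% of its change in bond order.

The endo path with the methyl-bearing carbon at oxygen remains, and it has C4-C1 at 2.21 Å and O6-C7 at 2.05 Å at the transition state of the endo methyl-bearing carbon at oxygen path. On this path, C4-C1 stands at 38% of its change in bond order, and O6-C7 stands at 40% of its change in bond order. For this pair of bonds, at the transition state of the endo methyl-bearing carbon at oxygen path, O6-C7 and C4-C1 are about equally far along.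

Now the energies: what follows is electronic energy at ωB97M-V/def2-TZVP on geometries from B3LYP-D3(BJ)/def2-SVP in the gas phase, with each barrier counted from the separated molecules, wherever nothing else is named. The calculation arranges the four paths on one scale: in rising order of the barrier in electronic energy above the separated molecules at ωB97M-V/def2-TZVP//B3LYP-D3(BJ)/def2-SVP in the gas phase: the endo methyl-bearing carbon at oxygen path, 10.9 kcal/mol; the exo methyl-bearing carbon at oxygen path, 12.0 kcal/mol; the endo methyl-bearing carbon at carbon path, 14.9 kcal/mol, and the exo methyl-bearing carbon at carbon path, 15.2 kcal/mol, about the same. The endo methyl-bearing carbon at oxygen path is favoured over the exo methyl-bearing carbon at oxygen path, of the paths computed. For that pair, the barrier in electronic energy above the separated molecules at ωB97M-V/def2-TZVP//B3LYP-D3(BJ)/def2-SVP in the gas phase of the exo methyl-bearing carbon at oxygen path lies 1.1 kcal/mol above that of the endo methyl-bearing carbon at oxygen path. Within the endo shape, the barrier in electronic energy above the separated molecules at ωB97M-V/def2-TZVP//B3LYP-D3(BJ)/def2-SVP in the gas phase of the endo methyl-bearing carbon at carbon path lies 4.0 kcal/mol above that of the endo methyl-bearing carbon at oxygen path.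

Where does each transition state stand along its own path? The transition state of the exo methyl-bearing carbon at oxygen path is early, and the transition state of the exo methyl-bearing carbon at carbon path is early. The transition state of the endo methyl-bearing carbon at carbon path is central, while the transition state of the endo methyl-bearing carbon at oxygen path is early.

Now the products. The four rings drawn at the outset can be set beside one another: in rising order of the reaction energy in electronic energy between the separate, relaxed molecules of the two sides at ωB97M-V/def2-TZVP//B3LYP-D3(BJ)/def2-SVP in the gas phase: the endo methyl-bearing carbon at oxygen path, -36.4 kcal/mol; the exo methyl-bearing carbon at oxygen path, -33.3 kcal/mol; the endo methyl-bearing carbon at carbon path, -31.3 kcal/mol, and the exo methyl-bearing carbon at carbon path, -31.0 kcal/mol, about the same. Does the reaction energy go along with the barrier here? Among the four paths, in every pair that differs in both, the lower barrier in electronic energy above the separated molecules at ωB97M-V/def2-TZVP//B3LYP-D3(BJ)/def2-SVP in the gas phase goes with the lower reaction energy between the separate, relaxed molecules of the two sides.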